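In `CC(=O)O/[CH:6]=[CH:7]/[CH:2]=[CH2:8].c1ccc([CH:9]=[S:3])cc1>>CC(=O)O[C@@H:6]1[CH:7]=[CH:2][CH2:8][S:3][C@H:9]1c1ccccc1` two bonds have to be made: C6-C9 forms between the acetoxy-bearing end of the diene and the thiocarbonyl carbon, and C8-S3 forms between the methylene end of the diene and the sulfur. The drawing shows no bond broken outright.

As drawn, from left to right, this step is a hetero-Diels-Alder reaction of a diene with a thiocarbonyl compound.

What are the two molecules? The diene is a chain of four carbons, joined in the sequence C6, C7, C2, C8, with one double bond between C6 and C7 and another between C2 and C8. C8 is a methylene end with two hydrogens. C6 bears one hydrogen and the oxygen of an acetoxy group, and its double bond to C7 is drawn trans. The thiocarbonyl compound has C9 doubly bonded to S3, and C9 also bears one hydrogen and a phenyl group.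

Which drawn bonds change their order? C6-C7 drops to a single bond, C2-C8 drops to a single bond, and C9-S3 drops to a single bond. C7-C2 rises to a double bond.

What is new in the product? It holds a ring of six atoms with one sulfur in it. C6 now bears the acetoxy group and a bond to C9, C9 bears the phenyl group between C6 and S3, and C8 is a ring methylene bonded to S3. C6 and C9 are both drawn as stereocentres.

What do the reacting atoms form at the saddle point? They form a ring of six atoms there, exo, with phenyl as the reference group.

In this class two molecules meet at the saddle point; level, geometries and harmonic frequencies: B3LYP-D3(BJ)/def2-SVP; ideal gases, 298.15 K, 1 atm each; barriers count from the separated molecules. The Gibbs free energy of activation is the electronic barrier plus the changes in zero-point energy and thermal enthalpy, plus the entropy term, which is minus the temperature times the change in entropy. In free energy the barrier of this step reads 17.8 kcal/mol, in electronic energy 2.3 kcal/mol: they differ by the correction, +15.5 kcal/mol. +14.8 kcal/mol is the entropy term by itself: where two molecules moved and turned freely, one unit does so at the saddle point, and the rest has become vibration. The class is counted over 148 steps: their median correction is +14.7 kcal/mol, and four in five of them fall between +13.8 kcal/mol and +15.8 kcal/mol; the step told here lies inside that range. On a further step of the class add 14.7 kcal/mol to the electronic barrier and keep a margin of 1.1 kcal/mol: that held in at least four of five counted steps. Here: 17.0 kcal/mol by the sum, 17.8 kcal/mol by the calculation: 0.8 kcal/mol apart, inside the margin.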